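`[H]/N=C\[N+:7](N)([O-:4])[CH2:1]C`

Two bonds carry this rearrangement: C1-O4 forms and C1-N7 breaks. In the reactant `[H]/N=C\[N+:7](N)([O-:4])[CH2:1]C`, N7 bears a formal positive charge and four substituents: the oxide oxygen O4 with its formal negative charge, an amino group, the carbon of the imine unit, and the methylene carbon C1 of the ethyl group. In the product `[H]/N=C\[N:7](N)[O:4][CH2:1]C`, both formal charges are gone, N7 holds three substituents, and the ethyl group hangs on O4, which remains bonded to N7. The whole change reads `[H]/N=C\[N+:7](N)([O-:4])[CH2:1]C>>[H]/N=C\[N:7](N)[O:4][CH2:1]C`. O4 and N7 are neighbours in both structures, so C1 moves from one atom to the atom directly beside it, and the nitrogen-oxygen bond is drawn single on both sides. The amino group, the imine unit and the methyl end of the ethyl group appear unchanged in the two drawings.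

Several questions are open once the structures are laid side by side. How does C1 stand between its old and its new partner on the way across? Where on the path does the transition state lie? How high is the barrier? Does the path have one stage or several?

Two conventions are needed to follow the path. For the energies, the level is B3LYP-D3(BJ)/def2-SVP in the gas phase and the energies are given in electronic energy, unless something else is named; a barrier is counted from the minimum at the reactant end of the path. For the bonds, by bond order is meant the Wiberg bond order in the IAO basis.

The thing to look at in the molecule is C1 and its two distances, one to N7 and one to O4, along with the bond order attached to each. On the reactant side of the summit, 28% into the stretch of the path in which the bonds change, the electronic energy at B3LYP-D3(BJ)/def2-SVP in the gas phase stands at 55.5 kcal/mol above the minimum at the reactant end of the path; C1-O4 is 1.98 Å long (bond order 0.25), C1-N7 is 1.86 Å long (0.52).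

The next matter is the location of the summit itself. In the calculation, the transition state comes at 35% of the stretch of the path in which the bonds change. Taking the bond changes as the yardstick, judged by how far the bond changes have come, the transition state is central. At that geometry the two changing bonds can be set against each other, and C1-N7 is further along than C1-O4 at the transition state. Each bond also has its own midpoint on the path: C1-N7 reaches half of its change at 33% of the stretch of the path in which the bonds change, and C1-O4 reaches half of its change at 46% of that stretch.

The height of the summit is the next quantity. The optimised saddle point corresponds to a barrier of 56.3 kcal/mol in electronic energy above the minimum at the reactant end of the path at B3LYP-D3(BJ)/def2-SVP in the gas phase. Single-point energies on the same geometries yield a barrier of 57.8 kcal/mol in electronic energy above the minimum at the reactant end of the path at ωB97M-V/def2-TZVP//B3LYP-D3(BJ)/def2-SVP in the gas phase.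

As for the overall form of the profile, the path runs in one stage.

Beyond the summit the same two distances at C1 remain the quantities to watch, now with the ethyl carbon on the oxygen side of its journey. On the product side, 48% into the stretch of the path in which the bonds change, the electronic energy at B3LYP-D3(BJ)/def2-SVP in the gas phase stands at 53.6 kcal/mol above the minimum at the reactant end of the path; C1-O4 is 1.89 Å long (bond order 0.53), C1-N7 is 1.95 Å long (0.25).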